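What actually happens to the bonds when this azide meets this alkene?

Good question, and the way to answer it is to go slowly along the path. Start at the reactant end, with the two molecules as drawn. The azide is `Clc1ccccc1[N:1]=[N+:4]=[N-:5]` and the alkene is `CO/[CH:2]=[CH:8]/C`, and the whole step reads `Clc1ccccc1[N:1]=[N+:4]=[N-:5].CO/[CH:2]=[CH:8]/C>>CO[C@H:2]1[N:5]=[N:4][N:1](c2ccccc2Cl)[C@@H:8]1C`. The step drawn here, read from left to right, is a 1,3-dipolar cycloaddition of an azide to an alkene.

Take the azide. It holds a chain of three nitrogen atoms: N1 carries the benzene ring with its chlorine, N4 in the middle bears a formal positive charge, and N5 at the free end bears a formal negative charge. Now the alkene. C2 carries the methoxy group, C8 carries the methyl group, and a double bond joins the two. Compare the two sides of the arrow and you can read off what must happen. N1-C8 is a new bond and N5-C2 is a new bond, so two bonds form. C8-C2 drops to a single bond, and N1-N4 drops to a single bond. The product `CO[C@H:2]1[N:5]=[N:4][N:1](c2ccccc2Cl)[C@@H:8]1C` holds a ring of five atoms, with the methoxy group on C2, the methyl group on C8 and the chlorine-bearing benzene ring on N1.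

Two conventions serve us from here on. For the energies, here the level is B3LYP-D3(BJ)/def2-SVP in the gas phase, energies are told in electronic energy and a barrier is measured from the complex of the two partners, save where something else is named. For the bonds, the bond orders are of Wiberg's kind, in the IAO basis.

Now watch the two pairs of atoms that are to bond, N1 with C8 and N5 with C2. Once 23% of the stretch of the path in which the bonds change lies behind, the electronic energy at B3LYP-D3(BJ)/def2-SVP in the gas phase has come to 19.3 kcal/mol above the complex of the two partners; N1-C8 measures 2.33 Å (bond order 0.15), N5-C2 measures 2.36 Å (0.16).

Where on the path does the transition state lie? The transition state is reached at 43% of the stretch of the path in which the bonds change. For this saddle point the calculation finds a 22.3 kcal/mol barrier in electronic energy above the complex of the two partners at B3LYP-D3(BJ)/def2-SVP in the gas phase. Beside it stands a 26.4 kcal/mol barrier in electronic energy above the complex of the two partners at ωB97M-V/def2-TZVP//B3LYP-D3(BJ)/def2-SVP in the gas phase.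

How far have the two forming bonds come at that saddle point? At the transition state the two forming bonds stand, on average, at 35% of their change in bond order; under 40% counts as early and over 60% as late, so it is early; the per cent of the stretch measures something else, the place on the way.

Do N5-C2 and N1-C8 change one after the other, or at once? Along the path N5-C2 and N1-C8 change together. The path runs in one stage.

Now return to N1-C8 and N5-C2 once the saddle point lies behind us. Once 49% of the stretch of the path in which the bonds change lies behind, the electronic energy at B3LYP-D3(BJ)/def2-SVP in the gas phase has come to 21.8 kcal/mol above the complex of the two partners; N1-C8 measures 2.08 Å (bond order 0.40), N5-C2 measures 2.08 Å (0.44).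

At 49% of that stretch the path is not yet at its end: the energy there lies 39.4 kcal/mol above the minimum at the product end of the path. The step has a reaction energy of -17.6 kcal/mol in electronic energy between the minima at the two ends of the path at B3LYP-D3(BJ)/def2-SVP in the gas phase.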